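`O=C[O:4][CH2:9][CH3:3]`

Which bonds have to be made and broken among C3, H9, C9 and O4 in `O=C[O:4][CH2:9][CH3:3]>>O=C[O+:4]=[CH-:9].[CH4:3]`? A carbon-hydrogen bond forms, a carbon-carbon bond breaks, a carbon-hydrogen bond breaks and a carbon-oxygen single bond becomes a double bond: this step and the other members of its class, steps that start from one molecule, taken from two public data sets and computed anew, share this pattern of bonds. The class takes in which changing bonds share an atom and leaves out all else in a structure; in size the members go up to 10 non-hydrogen atoms.

What is the starting molecule? It is ethyl formate, a neutral ester with no formal charge on any atom. O4 links the formyl group to the ethyl group through C9. C9 is a methylene carbon: it bears H9, a second hydrogen, O4 and C3. C3 is the methyl carbon, with three hydrogens of its own.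

Which named atoms change partners? C9-H9 breaks and C3-H9 forms, which places H9 on C3. C3-C9 breaks in the same step, so the two carbons of the ethyl group part. That makes two bonds that break and one that forms. C9-O4 rises to a double bond.

What comes out? The one molecule gives two. C3 now bears four hydrogens, and this product is methane. In the other product, C9 bears one hydrogen, a double bond to O4 and a formal negative charge, while O4 bears a formal positive charge.

What do the reacting atoms form at the saddle point? Three of the four named atoms, C3, C9 and H9, form a ring there, and O4 lies outside it.

The two barriers told here count from the minimum at the reactant end of the path; in this class one molecule passes through the saddle point; all at B3LYP-D3(BJ)/def2-SVP, geometries and harmonic frequencies too, as an ideal gas at 298.15 K and 1 atm. Three terms lead from the electronic barrier to the free energy of activation: zero-point energy, thermal enthalpy, and minus the temperature times the entropy, each as a change. This step's barrier goes from 93.6 kcal/mol in electronic energy to 87.5 kcal/mol in free energy: by -6.1 kcal/mol. One molecule keeps its translation and nearly all its rotation: the entropy term alone comes to -1.0 kcal/mol. Counted over 199 of the class's steps, the correction has a median of -4.2 kcal/mol; the middle four fifths reach from -6.1 kcal/mol to -3.2 kcal/mol; the step told here lies at the lower end of that range. A margin of 1.9 kcal/mol around the electronic barrier less 4.2 kcal/mol took in at least four in five of these steps: keep it for a further step. Tried on this step: 93.6 kcal/mol with 4.2 kcal/mol taken off comes to 89.4 kcal/mol; the calculation gives 87.5 kcal/mol: 1.9 kcal/mol off, inside the margin.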